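What sits on the reacting atoms? Start with the methyl member, `C=CC[N:5]=[N+:8]=[N-:2].C/[CH:4]=[CH:6]/C>>C=CC[N:5]1[N:8]=[N:2][C@@H:6](C)[C@@H:4]1C`. The azide `C=CC[N:5]=[N+:8]=[N-:2]` carries an allyl group on N5, and N2 stands at its other end. The alkene `C/[CH:4]=[CH:6]/C` has one methyl group on C4 and one on C6. In the nitro member the alkene is `C/[CH:6]=[CH:4]/[N+](=O)[O-]`: C6 keeps its methyl group, and a nitro group stands on C4 in place of the methyl group there. The azide is the same in both. N5-C4 forms, N2-C6 forms, and the product has a ring of five atoms. The group that varies sits directly on an atom that gains a bond.

What would that swap do? The forecaster reasoned that the nitro group would lower the alkene's empty orbital. It mistook N2 for the nucleophilic end, which in an azide is the substituted nitrogen, here N5, and so reasoned that N2 should bond to the carbon that the nitro group activates through conjugation. The forecaster thought the plain dialkyl alkene would offer no polarization. The forecaster expected the nitro member to have the lower barrier, and it guessed a size for the gap as well.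

Before any number, the terms: what follows is electronic energy at ωB97M-V/def2-TZVP on geometries from B3LYP-D3(BJ)/def2-SVP in the gas phase, with each barrier counted from the separated molecules, wherever nothing else is named. Now the ranking of the two barriers: the blind forecast that the nitro member would have the lower barrier holds: the barrier in electronic energy above the separated molecules at ωB97M-V/def2-TZVP//B3LYP-D3(BJ)/def2-SVP in the gas phase for the methyl member, 21.3 kcal/mol, is higher than that for the nitro member, 19.1 kcal/mol. The blind forecast of 5.0 kcal/mol for the gap by which the nitro member would lie below the other, both barriers taken in electronic energy above the separated molecules at ωB97M-V/def2-TZVP//B3LYP-D3(BJ)/def2-SVP in the gas phase, came out 2.8 kcal/mol too large. Stated as a plain difference, the barrier in electronic energy above the separated molecules at ωB97M-V/def2-TZVP//B3LYP-D3(BJ)/def2-SVP in the gas phase of the nitro member lies 2.2 kcal/mol below that of the methyl member. What does the level of the geometries give for this pair? The barrier in electronic energy above the separated molecules at B3LYP-D3(BJ)/def2-SVP in the gas phase for the nitro member, 11.5 kcal/mol, is lower than that for the methyl member, 14.4 kcal/mol.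

What has to be known next is what happens at each transition state. The terms for that: by bond order is meant the Wiberg bond order in the IAO basis, by charge the IAO charge, at B3LYP-D3(BJ)/def2-SVP. Where on the path does each stand? The transition state is early in both members. The change stands on C4. The bond to ask about is N5-C4, and then N2-C6. How far has each come, and what of the charges on N2 and C4? The two members are about the same in the share of its change in bond order that N5-C4 has made, the share of its change in bond order that N2-C6 has made, the charge on N2 and the charge on C4, all at the transition state. Where does the step end? The reaction energy in electronic energy between the separate, relaxed molecules of the two sides at ωB97M-V/def2-TZVP//B3LYP-D3(BJ)/def2-SVP in the gas phase for the methyl member, -32.8 kcal/mol, and that for the nitro member, -33.5 kcal/mol, are about the same.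

Two reacting atoms remain. The transition states show C6 with a charge of -0.13 e at the transition state of the methyl member and C6 with a charge of -0.11 e at the transition state of the nitro member. And N5, the atom that bonds to C4? The charge on N5 at the transition state of the nitro member, -0.18 e, is more positive than that at the transition state of the methyl member, -0.22 e. How does the charge on N5 go with the barrier in this pair? In this pair the lower barrier in electronic energy above the separated molecules at ωB97M-V/def2-TZVP//B3LYP-D3(BJ)/def2-SVP in the gas phase goes with the less negative charge on N5 at the transition state.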